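Look at the structures as drawn, and at what sits on each reacting atom: `COc1ccc([C:9]#[N+:2][CH2-:8])cc1.C[C:4]#[CH:6]>>COc1ccc([C:9]2=[N:2][CH2:8][C:4](C)=[CH:6]2)cc1`. As drawn, from left to right, this step is a 1,3-dipolar cycloaddition of a nitrile ylide to an alkyne. What do you see on the left-hand molecule? C9 carries a para-methoxyphenyl group, with the methoxy group para to the point of attachment on the benzene ring. C9 has a triple bond to N2. N2 holds the formal positive charge and carries no hydrogen. On its other side N2 is bonded to C8, a methylene end with two hydrogens and the formal negative charge. You can read C9, N2 and C8 as a chain of three atoms, with the aryl group on one end and two hydrogens on the other.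

And the second molecule? It is propyne, and its two alkyne carbons differ. C4 carries the methyl group, C6 carries one hydrogen, and C6-C4 is the triple bond.

Which atoms are joined? Two bonds form. The new bond C9-C6 links the aryl-bearing carbon to the alkyne carbon with the hydrogen. The new bond C8-C4 links the methylene carbon to the alkyne carbon with the methyl group. And what becomes of the alkyne? C6-C4 drops from a triple to a double bond.

What is new in the product? It is a neutral five-membered ring made up of C9, N2, C8, C4 and C6, and the ring holds one carbon-nitrogen double bond and one carbon-carbon double bond. C9 still bears the aryl group, C4 the methyl group, C6 its hydrogen and C8 its two hydrogens, and N2 and C8 carry no formal charge.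

In this class two molecules meet at the saddle point; level, geometries and harmonic frequencies: B3LYP-D3(BJ)/def2-SVP, gas phase; both barriers count from the separated molecules. The energy that vibrations keep at absolute zero, the zero-point energy, differs between starting point and saddle point: that difference is added. The barrier goes from 7.8 kcal/mol in electronic energy to 8.6 kcal/mol with zero-point energy: by +0.8 kcal/mol. 31 reactions counted for the class: a median correction of +0.7 kcal/mol, four in five between +0.4 kcal/mol and +1.1 kcal/mol. Among these reactions a correction of +0.7 kcal/mol brought the electronic barrier to the one with zero-point energy, within a margin of 0.4 kcal/mol, in at least four cases in five. This reaction's own sum, 8.5 kcal/mol, misses the computed 8.6 kcal/mol by 0.1 kcal/mol: inside the margin.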